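What could the forecaster see, and what not? It had the two structures and the list of bonds that change, and the numbers of the calculation stayed hidden from it. The step as drawn is `C1CC1/[CH:3]=[CH:2]/[CH:1]=[CH2:5].CO/[CH:8]=[CH:4]/C#N>>CO[C@H:8]1[CH2:5][CH:1]=[CH:2][C@H:3](C2CC2)[C@@H:4]1C#N`.

As drawn, from left to right, this step is a Diels-Alder reaction.

Partner A is `[CH2:5]=[CH:1]/[CH:2]=[CH:3]/C1CC1`, which bears C1, C2, C3 and C5, and partner B is `CO/[CH:8]=[CH:4]/C#N`, which bears C4 and C8. A cyclopropyl group stands on C3, a methoxy group on C8 and a cyano group on C4. C5 is an unsubstituted methylene end. C5-C8 and C3-C4 are the two new bonds, and they close a six-membered ring of C3, C2, C1, C5, C8 and C4. In the drawn product C1-C2 gains double-bond character, while C5-C1, C2-C3 and C8-C4 each drop to a single bond.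

How high should the barrier be? The forecaster reasoned that the methoxy group on C8 would act as a donor and partly cancel the activation expected from the cyano group on C4. It expected the cyclopropyl group to act as a mild donor on partner A. It judged that an electron-rich partner A meeting a weakly electron-poor partner B should face a barrier noticeably higher than one with the acceptor alone. The forecaster reasoned that bringing two molecules together should add an entropic cost to the free energy as well.

Should the two new bonds be equal? The forecaster expected them to be unequal. It reasoned that the cyano group would concentrate the accepting orbital on C8, the carbon remote from it. It thought that C5 should carry the largest donating coefficient. The forecaster expected C5-C8 to be the shorter bond. It expected a weaker orbital match to leave C3-C4 longer, since that bond should join two substituted carbons.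

Where along the path should the saddle point stand? The forecaster reasoned that the reaction should be substantially exergonic and that the new bonds should be far from fully formed there. It expected partner A to be already flattened toward the ring geometry. The forecaster concluded that the transition state should be central.

Now the calculation. The path runs in one stage, through a saddle point with a single imaginary frequency of 527i cm-1.

What are the distances there? The optimised structure has a C5-C8 distance of 2.17 Å at the transition state. The forecast of 2.15 Å for C5-C8 is 0.02 Å shorter than the calculated value and counts as a hit. For the other new bond it has a C3-C4 distance of 2.28 Å. The forecast of 2.35 Å for C3-C4 is 0.07 Å longer than the calculated value and counts as a hit. The product then has a C5-C8 distance of 1.53 Å at the product end of the path and a C3-C4 distance of 1.55 Å.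

How far have the bonds come at the saddle point? The bond orders are of Wiberg's kind, in the IAO basis and the charges are IAO charges, at B3LYP-D3(BJ)/def2-SVP. The structure carries C5-C8 with a bond order of 0.41 at the transition state and C3-C4 with a bond order of 0.32. Within partner A it carries C1-C2 with a bond order of 1.42, C5-C1 with a bond order of 1.46 and C2-C3 with a bond order of 1.43. Partner B has C8-C4 with a bond order of 1.35. On average the two forming bonds stand at 37% of their change in bond order. The blind forecast that the transition state would be central does not hold: the saddle point is early.

Does charge pass between the partners? Partner A has given up 0.08 e of charge at the transition state, and partner B has taken up 0.08 e of charge at the transition state.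

What does it cost to reach this structure? Unless something else is named, barriers are counted from the separated molecules and given in free energy (low modes after Grimme, 1 atm), in the gas phase, at ωB97M-V/def2-TZVP//B3LYP-D3(BJ)/def2-SVP. Split into its terms, the 21.8 kcal/mol of electronic energy to distort partner A, the 15.8 kcal/mol of electronic energy to distort partner B and the electronic interaction energy of -19.3 kcal/mol between them add up to the barrier of 18.3 kcal/mol in electronic energy above the separated molecules at B3LYP-D3(BJ)/def2-SVP in the gas phase.

What does a surrounding continuum do to that electronic climb? The barrier, counted from the separated molecules, rises by 1.6 kcal/mol on the way from the gas phase into the SMD (solvation model based on density) continuum model of acetonitrile, at B3LYP-D3(BJ)/def2-SVP, in electronic energy. Alongside that, the barrier, counted from the separated molecules, rises by 1.4 kcal/mol on the way from the gas phase into the SMD (solvation model based on density) continuum model of toluene, at B3LYP-D3(BJ)/def2-SVP, in electronic energy.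

What does the step yield from one side to the other? The calculation arrives at a -20.7 kcal/mol reaction energy between the separate, relaxed molecules of the two sides, in free energy (low modes after Grimme, 1 atm) at ωB97M-V/def2-TZVP//B3LYP-D3(BJ)/def2-SVP in the gas phase.

How high, then, is the climb in free energy? Keeping the structures of the saddle point and of the minima on both sides as B3LYP-D3(BJ)/def2-SVP gave them, the barrier in free energy (low modes after Grimme, 1 atm) above the separated molecules in the gas phase is 33.2 kcal/mol at B3LYP-D3(BJ)/def2-SVP, 38.3 kcal/mol at M06-2X/def2-TZVP, 36.9 kcal/mol at ωB97X-D/def2-SVP, 40.1 kcal/mol at ωB97X-D/def2-TZVP and 38.6 kcal/mol at ωB97M-V/def2-TZVP. The blind forecast of 29.0 kcal/mol for the barrier in free energy (low modes after Grimme, 1 atm) above the separated molecules at ωB97M-V/def2-TZVP//B3LYP-D3(BJ)/def2-SVP in the gas phase lies 9.6 kcal/mol under the calculated value.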